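The triazine `CC(=O)[c:8]1nc[cH:7][n:3][n:4]1` carries an acetyl group on C8, and C8 is bonded to N4. C7 bears only a hydrogen and is bonded to N3, and N3 and N4 are bonded to each other. Going round the ring the other way from C8 to C7, one passes a nitrogen and then a carbon with its hydrogen, and neither of these two atoms carries a group. The alkyne `[CH:1]#[C:2]CCC(=O)OC` is open at one end: C1 bears a hydrogen, and C2 bears a chain of two methylene groups that ends in a methyl ester.

The change as drawn is `CC(=O)[c:8]1nc[cH:7][n:3][n:4]1.COC(=O)CC[C:2]#[CH:1]>>COC(=O)CC[c:2]1[cH:7]cn[c:8](C(C)=O)[cH:1]1.[N:3]#[N:4]`.

As drawn, from left to right, this step is a Diels-Alder reaction of a triazine or pyridazine with an alkyne in which dinitrogen leaves in the same kinetic step.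

From the saddle point the path followed at this level leads down to the aromatic ring and dinitrogen and passes the bicyclic adduct's geometry without stopping at a minimum.

On the drawing, C8-C1 forms and C7-C2 forms. C8-N4 breaks and N3-C7 breaks, and N3 and N4 leave as `N#N`. The ring of `COC(=O)CC[c:2]1[cH:7]cn[c:8](C(C)=O)[cH:1]1` has six atoms. In that ring the acetyl group is still on C8, and the chain with the ester is still on C2. The drawing shows which atoms end up joined; height and sequence need the calculation.

For the numbers that come now, unless something else is named, barriers are counted from the complex of the two partners and given in electronic energy, in the gas phase, at B3LYP-D3(BJ)/def2-SVP. Also, by bond order is meant the Wiberg bond order in the IAO basis.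

Where does the transition state lie? The transition state comes at 17% of the stretch of the path in which the bonds change. Early or late is judged here by the bond orders: on average the four forming and breaking bonds have come 20% of their way at the transition state (early under 40%, late over 60%), which makes it early; the place on the way, in per cent of the stretch, is a second measure.

Look at C8 and C7, the two ring carbons that take up C1 and C2, in the calculated saddle point: at 17% of the stretch of the path in which the bonds change, the electronic energy at B3LYP-D3(BJ)/def2-SVP in the gas phase is 28.2 kcal/mol above the complex of the two partners, with C8-C1 at 2.10 Å (bond order 0.37), C7-C2 at 2.24 Å (0.31), C8-N4 at 1.39 Å (1.20), N3-C7 at 1.37 Å (1.28).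

How high is the barrier? The climb comes out as a 28.2 kcal/mol barrier above the complex of the two partners, in electronic energy at B3LYP-D3(BJ)/def2-SVP in the gas phase. Next to it stands a 29.2 kcal/mol barrier above the complex of the two partners, in electronic energy at ωB97M-V/def2-TZVP//B3LYP-D3(BJ)/def2-SVP in the gas phase.

Do the four bonds change together or one after the other? Along the path C8-N4 lags behind C8-C1, and along the path N3-C7 lags behind C7-C2. At C8, C8-C1 reaches half of its change at 29% of the stretch of the path in which the bonds change, and C8-N4 reaches half of its change at 63% of that stretch. At C7, C7-C2 reaches half of its change at 33% of that stretch, and N3-C7 reaches half of its change at 67% of that stretch. The path runs in two stages through a single transition state, with no minimum between them.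

Now turn to C8-N4 and N3-C7, with C8-C1 and C7-C2 beside them: at 49% of the stretch of the path in which the bonds change, the electronic energy at B3LYP-D3(BJ)/def2-SVP in the gas phase is 16.3 kcal/mol below the complex of the two partners, with C8-C1 at 1.55 Å (bond order 0.97), C7-C2 at 1.57 Å (0.96), C8-N4 at 1.55 Å (0.86), N3-C7 at 1.52 Å (0.91).

The point at 49% of that stretch is not the path's end: its energy stands 81.2 kcal/mol above the minimum at the product end of the path. For the step as drawn, the calculation finds a reaction energy of -97.5 kcal/mol between the minima at the two ends of the path, in electronic energy at B3LYP-D3(BJ)/def2-SVP in the gas phase.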